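Start with what the drawings alone can tell. Each molecule is a five-membered ring. In `C[B:6](C)[C@H:9]1[CH:7]=[CH:4][CH:3]=[C:2]1c1c(F)c(F)c(F)c(F)c1F` and `C[B:6](C)[C@H:9]1[CH:7]=[CH:4][CH:3]=[C:2]1C1CC1` a dimethylboryl group stands on C9, and a second group stands on C2, the ring carbon bonded to C9. That second group is pentafluorophenyl in one member and cyclopropyl in the other, and nothing else differs. Boron moves across the ring edge: B6-C7 forms and B6-C9 breaks. The varied group thus sits next to the carbon that loses boron, on an atom that gains and loses no bond to boron itself.

What might that group do? The forecaster reasoned that the electron pair of the breaking bond would stay largely with the ring. It pictured the ring taking on negative charge at the transition state. The forecaster argued that the barrier should then answer to how well the group on C2 could carry that charge. The pentafluorophenyl group was expected to pull charge onto its own pi system, while the cyclopropyl group should do nothing useful for such a ring. The forecaster concluded that the pentafluorophenyl member would have the lower barrier. It expected a moderate gap, since the charge would be partial and spread over the ring.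

Energies are given in electronic energy at ωB97M-V/def2-TZVP//B3LYP-D3(BJ)/def2-SVP in the gas phase, unless something else is named, and a barrier is counted from the reactant at its lowest located minimum. On the order of the two barriers: the blind forecast that the pentafluorophenyl member would have the lower barrier does not hold: the barrier in electronic energy above the reactant at its lowest located minimum at ωB97M-V/def2-TZVP//B3LYP-D3(BJ)/def2-SVP in the gas phase for the cyclopropyl member, 3.0 kcal/mol, is lower than that for the pentafluorophenyl member, 4.9 kcal/mol. As to the size of the gap, the blind forecast of 2.0 kcal/mol for the gap by which the pentafluorophenyl member would lie below the other, both barriers taken in electronic energy above the reactant at its lowest located minimum at ωB97M-V/def2-TZVP//B3LYP-D3(BJ)/def2-SVP in the gas phase, came out 3.9 kcal/mol too large. The barrier in electronic energy above the reactant at its lowest located minimum at ωB97M-V/def2-TZVP//B3LYP-D3(BJ)/def2-SVP in the gas phase of the pentafluorophenyl member lies 1.9 kcal/mol above that of the cyclopropyl member.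

What, then, has to be known about the two transition states? The breaking bond stands beside the varied group, so ask about it now. How long is it in each member? B6-C9 at the transition state of the pentafluorophenyl member, 1.83 Å, is longer than that bond at the transition state of the cyclopropyl member, 1.79 Å. How far has it come? Bond orders are Wiberg bond orders in the IAO basis, at B3LYP-D3(BJ)/def2-SVP. In the calculation, B6-C9 stands at 55% of its change in bond order at the transition state of the pentafluorophenyl member, and B6-C9 stands at 50% of its change in bond order at the transition state of the cyclopropyl member.

And the forming bond? The two members are about the same in the B6-C7 distance and the share of its change in bond order that B6-C7 has made, all at the transition state. How do the two boron distances stand within each member? B6-C9 at the transition state of the pentafluorophenyl member, 1.83 Å, is longer than B6-C7, 1.77 Å, and B6-C9 at the transition state of the cyclopropyl member, 1.79 Å, is longer than B6-C7, 1.75 Å. Where along the path do these saddle points lie? The transition state is central in both members.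

Where does the step end? The reaction energy in electronic energy between the separate, relaxed molecules of the two sides at ωB97M-V/def2-TZVP//B3LYP-D3(BJ)/def2-SVP in the gas phase for the pentafluorophenyl member, 2.2 kcal/mol, is higher than that for the cyclopropyl member, 0.7 kcal/mol.

Does the difference hang on the method? For the geometry's own functional, the barrier in electronic energy above the reactant at its lowest located minimum at B3LYP-D3(BJ)/def2-SVP in the gas phase for the pentafluorophenyl member, 6.4 kcal/mol, is higher than that for the cyclopropyl member, 3.6 kcal/mol.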